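Let us begin with the ring of atoms in which the bonds change, and for that you need the reaction as drawn: `C[Si](C)(C)C[C@@H:8]([C:1]#[CH:5])[O:9][CH:2]=[CH2:3]>>C[Si](C)(C)C[CH:8]=[C:1]=[CH:5][CH2:3][CH:2]=[O:9]`. As drawn, from left to right, this step is a propargyl Claisen-type [3,3]-sigmatropic rearrangement to an allene.

Which atoms make up that ring? Start from the molecule on the left and walk along its chain: C3, C2, O9, C8, C1, C5. These six are the reacting atoms, and at the saddle point they form a ring of six atoms.

What are they in the reactant? O9 is an ether oxygen joined to two carbons. One of them is C2, a vinyl carbon that bears one hydrogen and is double-bonded to C3, the methylene end of the chain. The other is C8, a saturated carbon drawn with defined stereochemistry. It bears one hydrogen, the alkyne carbon C1 and a trimethylsilylmethyl group. C1 carries no hydrogen and is triple-bonded to C5, the terminal alkyne carbon with its one hydrogen.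

Which bond forms? C3-C5 forms, joining the two ends of the chain. Which one breaks? O9-C8 breaks, parting the oxygen from the carbon that bears the trimethylsilylmethyl group. What of the four bonds in between? C2-O9 rises to a double bond. C3-C2 drops to a single bond. C8-C1 rises to a double bond. C1-C5 is a triple bond in the reactant and a double bond in the product.

Now read the molecule on the right. C2 is an aldehyde carbon, bearing O9 as its carbonyl oxygen and one hydrogen. C3 is now a methylene carbon that links C2 to C5. The atoms C8, C1 and C5 make up the allene, with C1 as its middle carbon and one hydrogen on each of the two outer carbons. The trimethylsilylmethyl group stays on C8: its silicon atom is attached to the methylene carbon joined to C8, and none of its bonds is on the list of those that change. The product is an open chain, with the aldehyde at one end and the silicon group at the other.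

A bond's progress is the share made of its change in Wiberg bond order from end to end of the path; the energies, electronic, in the gas phase, at B3LYP-D3(BJ)/def2-SVP, count from the minimum at the reactant end of the path. The barrier comes to 23.9 kcal/mol, the reaction energy to -24.6 kcal/mol. The saddle point has C3-C5 at 2.29 Å (bond order 0.28) and O9-C8 at 1.82 Å (bond order 0.49). There the two forming and breaking bonds have come 37% of their way on the mean; in its class, 120 steps computed alike, the median is 38% and eight of ten lie between 32% and 41%: this step lies inside that span. These steps split at their median reaction energy, -24.9 kcal/mol: the more downhill half has its saddle points at a median of 37%, the other half at 40%: in this class the bonds have come less far at the saddle points of the more downhill steps; this step is of the less downhill half. Its class beside two others computed alike, in the order of their median reaction energies; each gives that median and the median of how far the bonds have come at the saddle points: 410 steps of the kind a 1,3-dipolar cycloaddition of a nitrile sulfide to an alkene: -33.6 kcal/mol, 27%; this step's own class, 120 steps: -24.9 kcal/mol, 38%; 143 steps of the kind a [2+2] cycloreversion of a beta-lactone to a ketene and a carbonyl compound: +25.4 kcal/mol, 62%. At the more reliable ωB97M-V/def2-TZVP the median reaction energy for the 1,3-dipolar cycloaddition of a nitrile sulfide to an alkene would be about -44 kcal/mol in place of -33.6 kcal/mol.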